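How high is the barrier of this step, and how much does that number depend on the level of theory?

Let us begin with the ring of atoms in which the bonds change, and for that we need the reaction as drawn: `C[N:5](C)[C:1](=O)[C:6](O)=[O:2].[OH2:7]>>C[N:5](C)[C:6](O)([OH:2])[C:1](=O)[OH:7]`. At the saddle point the reacting atoms form a ring of six: C6, N5, C1, O7, H7 and O2. Walk round it with the drawn structures beside you. The dimethylamino nitrogen N5 is bonded to C1 in the reactant and to C6 in the product, so N5-C1 breaks and C6-N5 forms. The water oxygen O7 ends up on C1, so C1-O7 forms. Its hydrogen H7 ends up on O2, so O7-H7 breaks and O2-H7 forms. C6-O2 drops to a single bond.

The saddle point and the minima on both sides were optimised at B3LYP-D3(BJ)/def2-SVP in the gas phase, and every other level in this answer is a single point on those geometries. Two questions are open. How high is the barrier at each level? And how far does the number differ from level to level? We take the differences ahead of the barriers themselves.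

Unless something else is named, an energy here is an electronic energy at B3LYP-D3(BJ)/def2-SVP in the gas phase, and a barrier is counted from the separated molecules. Start with the dispersion term: at B3LYP-D3(BJ)/def2-SVP, in electronic energy, the D3(BJ) dispersion term lowers the barrier, counted from the separated molecules, by 3.4 kcal/mol. Next comes a level with another functional and another basis set. Going from B3LYP-D3(BJ)/def2-SVP to ωB97M-V/def2-TZVP//B3LYP-D3(BJ)/def2-SVP, in electronic energy in the gas phase, raises the barrier, counted from the separated molecules, by 4.8 kcal/mol.

Now for the barriers themselves, beginning at the geometry's own level. The calculation puts the step at a 41.6 kcal/mol barrier in electronic energy above the separated molecules at B3LYP-D3(BJ)/def2-SVP in the gas phase. Beside it stands a 45.1 kcal/mol barrier in electronic energy above the separated molecules at B3LYP/def2-SVP//B3LYP-D3(BJ)/def2-SVP in the gas phase. The third level gives a 46.4 kcal/mol barrier in electronic energy above the separated molecules at ωB97M-V/def2-TZVP//B3LYP-D3(BJ)/def2-SVP in the gas phase.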